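Question: how high is the barrier for the addition of `N#Cc1ccc([N:5]=[N+:9]=[N-:2])cc1` to `C[C:1]1=[CH:4]C1`, and what must be named along with the number?

Read the structures as drawn. In the azide, N5 carries the benzene ring, whose cyano group sits opposite N5; N9 is the middle nitrogen and N2 the free end. In the three-membered ring, C1 bears the methyl group and C4 bears only hydrogen. The new bonds are N5-C4 and N2-C1, which give `C[C@@]12C[C@@H]1N(c1ccc(C#N)cc1)N=N2`. The reacting atoms form a ring of five at the transition state.

The forecaster reasoned that the double bond of the small ring would relax as its carbons turn tetrahedral. It reasoned that a part of this relief should already be felt at the transition state. The cyano group was expected to pull down the accepting orbital of the azide, and the forecaster thought that this would trim the barrier further. Against that, the forecaster assumed a cost for bending the azide and distorting the alkene. For the reaction energy, the forecaster argued that trading two pi bonds for two sigma bonds, with the ring relief added, should make the product very favourable.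

A convention comes before any number: what follows is electronic energy at ωB97M-V/def2-TZVP on geometries from B3LYP-D3(BJ)/def2-SVP in the gas phase wherever nothing else is named, with each barrier counted from the separated molecules. The calculation then gives a barrier of 15.1 kcal/mol in electronic energy above the separated molecules at ωB97M-V/def2-TZVP//B3LYP-D3(BJ)/def2-SVP in the gas phase. On this quantity, the blind forecast of 12.0 kcal/mol for the barrier in electronic energy above the separated molecules at ωB97M-V/def2-TZVP//B3LYP-D3(BJ)/def2-SVP in the gas phase came out 3.1 kcal/mol too low. The product side shows a reaction energy in electronic energy between the separate, relaxed molecules of the two sides at ωB97M-V/def2-TZVP//B3LYP-D3(BJ)/def2-SVP in the gas phase that comes to -56.6 kcal/mol. The blind forecast of -50.0 kcal/mol for the reaction energy in electronic energy between the separate, relaxed molecules of the two sides at ωB97M-V/def2-TZVP//B3LYP-D3(BJ)/def2-SVP in the gas phase came out 6.6 kcal/mol too high.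

Now the same geometries at other levels: the barrier in electronic energy above the separated molecules in the gas phase, always with the saddle point and the minima on both sides as optimised at B3LYP-D3(BJ)/def2-SVP, comes to 9.4 kcal/mol at B3LYP-D3(BJ)/def2-SVP, 12.4 kcal/mol at B3LYP-D3(BJ)/def2-TZVP, 9.7 kcal/mol at PBE0-D3(BJ)/def2-SVP, 16.9 kcal/mol at ωB97X-D/def2-TZVP and 15.1 kcal/mol at ωB97M-V/def2-TZVP. Against the level of the geometry itself, in electronic energy in the gas phase, the change from B3LYP-D3(BJ)/def2-SVP to B3LYP-D3(BJ)/def2-TZVP//B3LYP-D3(BJ)/def2-SVP raises the barrier, counted from the separated molecules, by 3.0 kcal/mol. With the other functional in the same basis, in electronic energy in the gas phase, the change from B3LYP-D3(BJ)/def2-SVP to PBE0-D3(BJ)/def2-SVP//B3LYP-D3(BJ)/def2-SVP moves the barrier, counted from the separated molecules, by 0.3 kcal/mol, which counts as about the same. For the fourth level, in electronic energy in the gas phase, the change from B3LYP-D3(BJ)/def2-SVP to ωB97X-D/def2-TZVP//B3LYP-D3(BJ)/def2-SVP raises the barrier, counted from the separated molecules, by 7.5 kcal/mol.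

The medium remains. For toluene, going from the gas phase to a conductor-like polarizable continuum model of toluene at B3LYP-D3(BJ)/def2-SVP, in electronic energy, moves the barrier, counted from the separated molecules, by 0.7 kcal/mol, which counts as about the same. For acetonitrile, going from the gas phase to a conductor-like polarizable continuum model of acetonitrile at B3LYP-D3(BJ)/def2-SVP, in electronic energy, raises the barrier, counted from the separated molecules, by 1.1 kcal/mol.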